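`C[C:4]1(C)[CH2:9][N:2](c2cccc(Cl)c2)[C:1]1=O`

Groups at the reacting atoms first, as drawn. C4 carries two methyl groups and no hydrogen, C9 is a methylene carbon, N2 carries a meta-chlorophenyl group and no hydrogen, and C1 is the carbonyl carbon of the amide. The whole step: `C[C:4]1(C)[CH2:9][N:2](c2cccc(Cl)c2)[C:1]1=O>>C[C:4](C)=[CH2:9].O=[C:1]=[N:2]c1cccc(Cl)c1`. As drawn, from left to right, this step is a [2+2] cycloreversion of a beta-lactam to an alkene and an isocyanate.

The reactant side is one molecule, `C[C:4]1(C)[CH2:9][N:2](c2cccc(Cl)c2)[C:1]1=O`, with a four-membered ring. The product side is two molecules. One is the alkene `[CH2:9]=[C:4](C)C`, built from C4, C9 and the groups they carry. The other is the isocyanate `O=[C:1]=[N:2]c1cccc(Cl)c1`, built from C1, N2 and the groups they carry. Two bonds break, and they are opposite edges of the ring: C4-C1 breaks, and C9-N2 breaks. No pair of atoms is bonded on the product side that was unbonded on the reactant side. What is new there is two double bonds. C4-C9 rises to a double bond, which leaves the two methyl groups on one alkene carbon and C9 as a methylene end. N2-C1 rises to a double bond, and C1 now has two double bonds, one to N2 and one to its oxygen. N2 ends up with the aryl group as its only other bonded partner.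

A reaction energy here is the product side's energy less the reactant side's, taken between the separate, relaxed molecules of the two sides; geometries, harmonic frequencies and energies are all computed at B3LYP-D3(BJ)/def2-SVP in the gas phase; throughout this class one molecule becomes two; ideal gases, 1 atm for each species, 298.15 K: so the free energies are defined; the entropy term is the step's change of entropy times minus the temperature, and entropy that is lost gives that term a plus sign. The electronic reaction energy of this step, 19.7 kcal/mol, becomes 2.5 kcal/mol in free energy: the correction amounts to -17.2 kcal/mol. The entropy term alone comes to -14.1 kcal/mol: two molecules move and turn freely where one did, and what was vibration is now free motion; the rest of the correction, -3.1 kcal/mol, is zero-point energy and thermal enthalpy. Leaving the class aside and counting all 8,900 computed steps in which one molecule becomes two, none larger than 27 non-hydrogen atoms, the correction has a median of -15.2 kcal/mol, and four in five lie between -17.1 kcal/mol and -13.4 kcal/mol; where no class is known, the rule by the count of molecules serves: take 15.2 kcal/mol off the electronic reaction energy and keep a margin of 1.9 kcal/mol. That margin comes from the steps counted, most of which lose a small molecule, and does not hold for every class: many steps that split a molecule take off about 18 kcal/mol. -16.8 kcal/mol is the median correction of 46 counted steps of this one class; four in five of them lie from -17.9 kcal/mol to -16.2 kcal/mol; this step's own correction lies inside that range. With the class known, take 16.8 kcal/mol off a further step's electronic reaction energy to get the one in free energy, with a margin of 1.1 kcal/mol, the greatest distance from the median inside that range; at least four in five of the counted steps lie within it; what the margin covers is the correction's spread, not the error of a reaction energy. The rule by the count of molecules, worked on this step, gives 4.5 kcal/mol where the calculation has 2.5 kcal/mol: 2.0 kcal/mol apart, outside that rule's margin of 1.9 kcal/mol. By the class's rule the estimate is 19.7 kcal/mol less 16.8 kcal/mol, or 2.9 kcal/mol: a gap of 0.4 kcal/mol to the computed 2.5 kcal/mol, inside that rule's margin of 1.1 kcal/mol; the nearer estimate is the class's.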